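`CC(C)[c:1]1[n:5][n:9](C)[c:4](=O)[o:8]1`

Take a look at the ring on the left and at what hangs on it: an isopropyl group on C1, a methyl group on N9, a carbonyl oxygen on C4. Here is the reaction as drawn: `CC(C)[c:1]1[n:5][n:9](C)[c:4](=O)[o:8]1>>CC(C)[C:1]#[N+:5][N-:9]C.O=[C:4]=[O:8]`. As drawn, from left to right, this step is a loss of carbon dioxide from a 1,3,4-oxadiazol-2(3H)-one to a nitrile imine.

What are you looking at in the reactant? A five-membered ring, running C1, N5, N9, C4, O8 and back to C1. C1 is a ring carbon with the isopropyl group as its one substituent, and it is drawn with a double bond to N5. N5 carries no substituent. N9 stands between N5 and C4 and bears the methyl group. C4 is the carbonyl carbon, flanked by N9 and O8. O8 is the one ring oxygen, bonded to C1 and to C4. The molecule as drawn has no formal charges.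

Which bonds have to go? Two bonds break: C1-O8 and N9-C4. These two share no atom, so cutting both opens the ring and divides it into two fragments: C1, N5 and N9 in one, C4 and O8 in the other.

What is new in each fragment? C4-O8 rises to a double bond, and C4 now bears two doubly bonded oxygens: that fragment is carbon dioxide, `O=C=O`. The other fragment is `C[N-:9][N+:5]#[C:1]C(C)C`. C1-N5 is now a triple bond, N5 bears a formal positive charge, and N9 bears a formal negative charge beside its methyl group.

Gas phase, electronic energies, barriers from the reactant at its lowest located minimum; the geometries come from B3LYP-D3(BJ)/def2-SVP. From B3LYP-D3(BJ)/def2-SVP to ωB97M-V/def2-TZVP this step's barrier goes from 53.7 kcal/mol to 58.9 kcal/mol: by +5.2 kcal/mol. Its class, 83 steps computed alike, has a median of +5.6 kcal/mol for that change, with eight of ten from +5.0 kcal/mol to +6.7 kcal/mol: this step lies inside that span. The barrier at B3LYP-D3(BJ)/def2-SVP with the class's median added came within 1.1 kcal/mol of the barrier at ωB97M-V/def2-TZVP in eight of ten or more of these steps: allow for as much on a next step of the class. On this step itself 53.7 kcal/mol with the median added gives 59.3 kcal/mol, 0.4 kcal/mol from the 58.9 kcal/mol at ωB97M-V/def2-TZVP: within that allowance; taken as it is, the barrier at B3LYP-D3(BJ)/def2-SVP misses that at ωB97M-V/def2-TZVP by 5.2 kcal/mol; this step is itself among the 83 steps counted.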